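`c1cncc([C:5]([CH:2]=[C:8]=[O:6])=[O:10])c1.C[CH:3]=[O:7]>>C[C@H:3]1[O:10][C:5](c2cccnc2)=[CH:2][C:8](=[O:6])[O:7]1`

`c1cncc([C:5]([CH:2]=[C:8]=[O:6])=[O:10])c1.[CH2:3]=[O:7]>>c1cncc([C:5]2=[CH:2][C:8](=[O:6])[O:7][CH2:3][O:10]2)c1`

Taken from left to right as drawn, the one reaction is a [4+2] cycloaddition of an alpha-oxoketene with a carbonyl compound to a 1,3-dioxin-4-one and so is the other.

The single change stands at C3: where the methyl member has a methyl group, the hydrogen member has a hydrogen atom. The left-hand side of each member holds two molecules. One, shared by both members, is the alpha-oxoketene: its ketene carbon C8 bears O6 and is double-bonded to C2, and C2 is joined to the carbonyl carbon C5, which bears O10 and a pyridine ring. The other is the carbonyl compound, with C3 double-bonded to O7. The right-hand side of each member is one molecule with a six-membered ring. That ring runs from C3 through O10, C5, C2, C8 and O7 back to C3. Two bonds form: O10-C3 and C8-O7. No link between two atoms is lost; O10-C5, C2-C8 and C3-O7 each drop to a single bond, while C5-C2 rises to a double bond. On both sides the changed group sits on C3, itself an atom whose bonds change: on the left-hand side C3 is the carbonyl carbon, on the right-hand side the ring carbon between O7 and O10.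

At neither level is a structure relaxed again: reactants and products stand as optimised at B3LYP-D3(BJ)/def2-SVP; what is compared throughout is the electronic reaction energy in the gas phase; right-hand side less left-hand side, taken between the separate, relaxed molecules of the two sides: that is either member's reaction energy; two reaction energies within 1.0 kcal/mol of each other are too close to call; otherwise the more negative one is named as the lower.

At B3LYP-D3(BJ)/def2-SVP the reaction energy of the methyl member is -34.0 kcal/mol and that of the hydrogen member -36.2 kcal/mol; the two differ by 2.2 kcal/mol, with the hydrogen member the lower.

At ωB97M-V/def2-TZVP the methyl member shows a reaction energy of -32.3 kcal/mol, the hydrogen member one of -34.5 kcal/mol: a difference of 2.2 kcal/mol, and the hydrogen member lies lower.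

Run the hydrogen member's reaction forwards and the methyl member's backwards, on paper: the energy of that exchange is the hydrogen member's reaction energy less the methyl member's.

From B3LYP-D3(BJ)/def2-SVP to ωB97M-V/def2-TZVP, +1.7 kcal/mol is the shift of the methyl member's reaction energy and +1.7 kcal/mol that of the hydrogen member's: the difference stays at -2.2 kcal/mol, the same to the tenth.

For 824 pairs from 468 reactions of the class, a pair's difference changes by a median of 0.6 kcal/mol, against 1.3 kcal/mol for a reaction energy alone, both as sizes; in eight pairs out of ten the change is 1.4 kcal/mol or less; 551 pairs can be ranked at B3LYP-D3(BJ)/def2-SVP, and at ωB97M-V/def2-TZVP the ranking is unchanged in 472, reversed in 1 and lost, as too close, in 78; this pair is part of that count.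

If a further pair from the class is to be judged, the difference at B3LYP-D3(BJ)/def2-SVP is kept as the estimate at ωB97M-V/def2-TZVP, with 1.4 kcal/mol either way covering eight cases out of ten; in 472 of the 551 ranked pairs the lower member stays the same; the 0.6 kcal/mol of a difference compares with 1.3 kcal/mol for a reaction energy on its own: at least double; whether either level is right in itself, these counts do not say.

In this pair the difference is the same to the tenth at both settings, within the rule's 1.4 kcal/mol; and the hydrogen member keeps the lower reaction energy from B3LYP-D3(BJ)/def2-SVP to ωB97M-V/def2-TZVP.

How often such an estimate holds was counted on some computed cases of the class; for further cases it may hold less often.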